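Question: for the reaction `CC[CH:5]([OH:7])[CH2:6]N.[CH2:3]=[CH2:9]>>CC[CH:5]=[O:7].N[CH2:6][CH2:9][CH3:3]`, what does a forecast from the structures alone say about the barrier, the two carbon-carbon distances at the saddle point and the position of the transition state, and what does the calculation give for each?

The forecaster could see the drawn structures of `CC[CH:5]([OH:7])[CH2:6]N` and `[CH2:3]=[CH2:9]`, those of `CC[CH:5]=[O:7]` and `[CH3:3][CH2:9][CH2:6]N`, and the list of bonds that change. It could see no energy, no distance and no bond order. The drawn structures say this much. C3-H7 and C6-C9 form. H7-O7 and C6-C5 break. C5-O7 rises to a double bond, and C9-C3 drops to a single bond. C6 bears the amino group in the reactant and in the product. The reacting atoms form a ring of six atoms at the transition state.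

On the barrier, the forecaster reasoned that C6 would have to be bound partly to C5 and to C9 at once. It reasoned that ethene carries no polarising group that could help. The forecaster thought that the lone pair of the amino group could stabilise cationic or radical character on C6 as C6-C5 stretches, and that this would take something off the barrier of a plain alkyl transfer. On geometry, the forecaster argued that a transfer of a saturated carbon should show both partial bonds strongly stretched. It expected the breaking of C6-C5 to be supported by the amino group and by the developing carbonyl group. The forming C6-C9 bond should, in the forecaster's view, come out slightly longer than C6-C5. The forecaster judged that both bonds would be about equally removed from their bonded lengths, and it expected only mild exothermicity. The forecaster concluded that the transition state would be central.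

The RGD1 data set reports no path followed from this saddle point at a DFT level; it assigned the saddle point to this reaction with a trained classifier. The saddle point and the energies are the set's: electronic energies at B3LYP-D3/TZVP in the gas phase, each side as the set optimised it, each molecule on its own. Ours, at B3LYP-D3(BJ)/def2-SVP on the set's geometries, are the bond orders (Wiberg, IAO basis) and the IAO charges.

The geometry of the optimised saddle point comes next, beginning with the breaking carbon-carbon bond. It has a C6-C5 distance of 2.18 Å at the transition state. For this bond, the forecast of 2.15 Å for C6-C5 came out 0.03 Å too short, which counts as a hit. The forming carbon-carbon bond shows a C6-C9 distance of 2.45 Å. The forecast of 2.20 Å for C6-C9 came out 0.25 Å too short. The hydrogen sits between its two partners with a C3-H7 distance of 1.24 Å and an H7-O7 distance of 1.40 Å.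

The bond orders tell how much of each change is made in this one picture. On the two bonds to C6: C6-C5 has made 56% of its change in bond order, and C6-C9 has made 34% of its change in bond order. On the two bonds to H7: C3-H7 has made 59% of its change in bond order, and H7-O7 has made 66% of its change in bond order. Over all four, the four forming and breaking bonds have made 54% of their change in bond order on average. As to where the saddle point lies between the two sides, the blind forecast that the transition state would be central holds: this is a central transition state.

Now the energies. The two sides differ by a -13.9 kcal/mol reaction energy. For the back reaction the calculation has a 93.4 kcal/mol reverse barrier above the separate products. In the forward direction the data set finds a barrier above the separate reactants that comes to 79.5 kcal/mol. Regarding this height, the blind forecast of 70.0 kcal/mol for the barrier came out 9.5 kcal/mol too low. A second calculation, at the more reliable ωB97M-V/def2-TZVP//B3LYP-D3(BJ)/def2-SVP and with each molecule at its lowest located minimum, gives this step a forward barrier of 91.7 kcal/mol.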